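The bonds to make and break carry their labels in `C=[CH:1][C:3](=O)/[N:2]=[C:9](\C)O>>C=[CH:1][C:9](C)(O)[N:2]=[C:3]=O`. C9-C1 forms. C3-C1 breaks. The steps of its class are taken from two public data sets and computed anew: those in which the same pattern of bonds between the same elements forms, breaks and changes in order.

Notes for later, reading the reactant from one end: it is an open chain with a vinyl group at the start. The inner vinyl carbon is C1, which bears one hydrogen and is double-bonded to a methylene end. C1 is attached to the carbonyl carbon C3, and C3 holds its oxygen by a double bond and N2 by a single bond. N2 carries no hydrogen. Its two neighbours are C3 and C9, and the double bond on N2 goes to C9. C9 bears a methyl group and a hydroxyl group, so the reactant holds three double bonds: carbon-carbon, carbon-oxygen and carbon-nitrogen.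

The step takes the vinyl group off C3 and puts it on C9, with N2 sitting between those two carbons throughout. One bond forms and one breaks, and two further bonds change order: C3-N2 rises to a double bond and C9-N2 drops to a single bond. At the saddle point the reacting atoms C1, C3, N2 and C9 form a ring of four atoms. Every hydrogen stays on the atom that holds it in the reactant, and the vinyl group keeps its own double bond.

New in the product: C9 is a saturated carbon carrying four different groups, namely vinyl, methyl, hydroxyl and N2, and C3 has double bonds to N2 and to its oxygen, which makes an isocyanate group.

Both barriers are electronic energies in the gas phase, counted from the minimum at the reactant end of the path, on geometries from B3LYP-D3(BJ)/def2-SVP. This step's barrier is 68.9 kcal/mol at B3LYP/def2-SVP and 67.7 kcal/mol at B3LYP-D3(BJ)/def2-SVP: it moves by -1.2 kcal/mol. Of its class 135 steps are computed alike: for them that move has a median of -0.6 kcal/mol, and eight of ten lie between -1.4 kcal/mol and +0.3 kcal/mol: this step lies inside that span. The barrier at B3LYP/def2-SVP with the class's median added came within 0.9 kcal/mol of the barrier at B3LYP-D3(BJ)/def2-SVP in eight of ten or more of these steps: allow for as much on a next step of the class. On this step itself 68.9 kcal/mol with the median added gives 68.3 kcal/mol, 0.6 kcal/mol from the 67.7 kcal/mol at B3LYP-D3(BJ)/def2-SVP: within that allowance; with nothing added the two barriers lie 1.2 kcal/mol apart; this step is one of the 135 steps counted.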